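`C[C@@H:2]1[C:4](=O)[CH:5]=[C:8]1c1c(F)c(F)c(F)c(F)c1F>>C/[CH:2]=[C:8](/c1c(F)c(F)c(F)c(F)c1F)[CH:5]=[C:4]=O`

`CC(C)(C)O[C:8]1=[CH:5][C:4](=O)[C@@H:2]1C>>CC(C)(C)O/[C:8](=[CH:2]/C)[CH:5]=[C:4]=O`

As drawn, from left to right, either reaction is an electrocyclic ring opening of a cyclobutenone to a vinylketene.

The core is common to both reactions: a cyclobutenone, a four-membered carbon ring that holds a ketone and one carbon-carbon double bond, with a methyl group on the saturated ring carbon. In the labels of the drawing, C4 is the carbonyl carbon, C5 carries a hydrogen and is double-bonded to C8, and C2 carries the methyl group and a hydrogen and links C8 to C4. The one bond that breaks is C4-C2, which opens the ring, and no new bond joins atoms that were unbonded. C5-C8 drops to a single bond. C8-C2 rises to a double bond. C4-C5 rises to a double bond, while C4 keeps its oxygen. The one group that is changed stands on C8: the pentafluorophenyl member has a benzene ring with five fluorines there, attached through a ring carbon, and the tert-butoxy member has an oxygen there that carries a tertiary butyl group. C8 keeps its three neighbours and stands next to C2, one end of the breaking bond, and both of its ring bonds change order. Each product is an open-chain vinylketene: C4 and C5 make up the ketene unit with the oxygen, C5 is joined to C8, and the new alkene C8-C2 carries the changed group on C8 and the methyl group on C2.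

Two barriers that lie 1.0 kcal/mol or less apart count as too close to call; the numbers compared are barriers at B3LYP-D3(BJ)/def2-SVP in the gas phase; the zero of both barriers is the reactant at its lowest located minimum; no structure is optimised anew for the other kind of energy: geometries and harmonic frequencies are those of B3LYP-D3(BJ)/def2-SVP; to get the zero-point-corrected energy, the harmonic vibrations' zero-point energy is added to the electronic energy.

In electronic energy the calculation gives 30.7 kcal/mol for the pentafluorophenyl member and 28.3 kcal/mol for the tert-butoxy member; between the two lies a gap of 2.4 kcal/mol, the tert-butoxy member being the lower.

For the pentafluorophenyl member the barrier in the zero-point-corrected energy is 29.0 kcal/mol, for the tert-butoxy member it is 26.6 kcal/mol; the tert-butoxy member's is the lower by 2.4 kcal/mol.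

The change from electronic energy to the zero-point-corrected energy moves the pentafluorophenyl member's barrier by -1.7 kcal/mol and the tert-butoxy member's by -1.7 kcal/mol: taken as the tert-butoxy member's barrier less the pentafluorophenyl member's, the gap is -2.4 kcal/mol before the change and after, no move to the tenth.

Taking the counted pairs of the class together, 350 pairs of 307 reactions, 1.7 kcal/mol is the median size of a barrier's move and 0.1 kcal/mol that of a gap's; eight of ten gaps move by 0.2 kcal/mol or less; of the 237 pairs whose gap is called in electronic energy, the order is kept in the zero-point-corrected energy by 230, turned round by none and too close to call for 7; the count holds this pair too.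

When a further pair of the class is taken up, take the gap in electronic energy as the estimate of the gap in the zero-point-corrected energy, usually to within 0.2 kcal/mol; the barriers themselves move at least twice as far: 1.7 kcal/mol in the median against 0.1 kcal/mol; the 0.2 kcal/mol comes from the spread of the gaps' moves and holds nothing of the error of the harmonic treatment.

This pair's gap moves by 0.0 kcal/mol, within the 0.2 kcal/mol that eight of ten keep; the pair's order holds: the tert-butoxy member has the lower barrier in electronic energy and in the zero-point-corrected energy.

How often such an estimate holds was counted on some computed cases of the class; for further cases it may hold less often.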